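`CNC(=O)[C@@H:9]([CH3:7])[O:3][C:4](C)=[O:8]`

Which bonds change when this ester splits into an unsaturated amide and an acid, and what barrier does that step have? As drawn, the carbon C9 carries four groups: one hydrogen, the ester oxygen O3, the methyl carbon C7, and the carbonyl carbon of a secondary amide whose nitrogen bears a methyl group. C9 is the one stereocentre of the reactant `CNC(=O)[C@@H:9]([CH3:7])[O:3][C:4](C)=[O:8]`. Next to C9, the methyl carbon C7 holds H7, one of its three hydrogens. O3 links C9 to the acyl carbon C4, and C4 bears a methyl group and the carbonyl oxygen O8, so the ester is an acetate. The reaction as drawn is `CNC(=O)[C@@H:9]([CH3:7])[O:3][C:4](C)=[O:8]>>CNC(=O)[CH:9]=[CH2:7].C[C:4](=[O:3])[OH:8]`.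

The step drawn here, read from left to right, is an ester pyrolysis (syn elimination of an acid from a carboxylic or carbonic ester).

Six atoms take part: H7, C7, C9, O3, C4 and O8. The amide group stands on C9, and none of its bonds is among those that change. On the alkyl side of the ester, the H7-C7 bond breaks and the C9-O3 bond breaks. H7 is taken up by the carbonyl oxygen of the acetate, where the new H7-O8 bond forms. C7-C9 rises to a double bond. Within the acetate, O3-C4 rises to a double bond and C4-O8 drops to a single bond. At the saddle point, these reacting atoms form a ring of six atoms. The amide product `[CH2:7]=[CH:9]C(=O)NC` has a methylene end at C7, which keeps its other two hydrogens, and C9 now bears one hydrogen and the amide carbonyl carbon, so the stereocentre is gone. The second product is acetic acid, `C[C:4](=[O:3])[OH:8]`, with the former H7 on O8 and with O3 as its carbonyl oxygen.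

B3LYP-D3(BJ)/def2-SVP for energies, geometries and harmonic frequencies alike, an ideal gas at 298.15 K and 1 atm; in this class one molecule passes through the saddle point, and barriers count from the reactant at its lowest located minimum. The Gibbs free energy of activation is the electronic barrier plus the changes in zero-point energy and thermal enthalpy, plus the entropy term, which is minus the temperature times the change in entropy. 48.2 kcal/mol in electronic energy, 41.9 kcal/mol in free energy: a correction of -6.3 kcal/mol. One molecule keeps its translation and nearly all its rotation: the entropy term alone comes to -1.6 kcal/mol. 208 reactions of the class are counted: their median correction is -4.8 kcal/mol, and four of five run from -5.8 kcal/mol to -3.8 kcal/mol; here it lies under that range. Among these reactions a correction of -4.8 kcal/mol brought the electronic barrier to the one in free energy, within a margin of 1.0 kcal/mol, in at least four cases in five. 48.2 kcal/mol less 4.8 kcal/mol leaves 43.4 kcal/mol; computed: 41.9 kcal/mol; the gap, 1.5 kcal/mol, lies outside the margin.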